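`O=[C:2]=[CH:1]Cl.FC[CH:8]=[O:6]>>O=[C:2]1[C@@H:1](Cl)[C@H:8](CF)[O:6]1`

`O=[C:2]=[CH:1]F.FC[CH:8]=[O:6]>>O=[C:2]1[C@H:1](F)[C@@H:8](CF)[O:6]1`

As drawn, from left to right, either reaction is a [2+2] cycloaddition of a ketene with a carbonyl compound to a beta-lactone.

The chloro member and the fluoro member share one carbonyl partner, fluoroacetaldehyde, `[O:6]=[CH:8]CF`: an aldehyde with carbonyl carbon C8, carbonyl oxygen O6 and a fluoromethyl group on C8. The other reactant in each is a ketene, with C2 as its central carbon, double-bonded to its own oxygen and to C1. C1 carries one hydrogen and one halogen. Two bonds form in both reactions, C1-C8 and C2-O6; no bond breaks as drawn, while C1-C2 and C8-O6 each drop to a single bond. The one group changed is the halogen: chlorine in the chloro member, `O=[C:2]=[CH:1]Cl`, and fluorine in the fluoro member, `O=[C:2]=[CH:1]F`. It sits directly on C1, an atom of the new bond C1-C8. Each product is a beta-lactone with a four-membered ring: `O=[C:2]1[O:6][C@@H:8](CF)[C@@H:1]1Cl` from the chloro member and `O=[C:2]1[O:6][C@H:8](CF)[C@H:1]1F` from the fluoro member. The ring runs C2, C1, C8, O6; C2 carries the carbonyl oxygen, C1 the halogen and C8 the fluoromethyl group.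

At 1.0 kcal/mol or less a gap counts as too close to call; each structure is the one optimised at B3LYP-D3(BJ)/def2-SVP, whatever the level of its energy; for either member a barrier is the height above the separated molecules; every barrier below is an electronic energy in the gas phase.

At B3LYP/def2-SVP the barrier is 17.6 kcal/mol for the chloro member and 12.6 kcal/mol for the fluoro member; the gap is 5.0 kcal/mol, and the lower barrier is the fluoro member's.

At B3LYP-D3(BJ)/def2-SVP, the chloro member has a barrier of 13.5 kcal/mol and the fluoro member one of 8.7 kcal/mol; the fluoro member's is the lower by 4.8 kcal/mol.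

The barriers move by -4.1 kcal/mol for the chloro member and by -3.9 kcal/mol for the fluoro member between B3LYP/def2-SVP and B3LYP-D3(BJ)/def2-SVP; with its sign, as the fluoro member's barrier less the chloro member's, the gap reads -5.0 kcal/mol and then -4.8 kcal/mol: a move of 0.2 kcal/mol.

Across 461 counted pairs of 357 reactions in this class, barriers move by 5.6 kcal/mol in the median, gaps by 0.7 kcal/mol, each taken without its sign; in eight of ten pairs the gap moves by 1.4 kcal/mol at most; 356 of the pairs have a gap that is called at B3LYP/def2-SVP: at B3LYP-D3(BJ)/def2-SVP the order is kept in 318 of these, turned round in 1 and too close to call in 37; the count takes in this pair too.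

Should a further pair of this class come up, what the gap is at B3LYP/def2-SVP serves as the estimate at B3LYP-D3(BJ)/def2-SVP, and eight of ten stay within 1.4 kcal/mol of that; a single barrier is another matter: its median move, 5.6 kcal/mol, is at least twice the gap's, 0.7 kcal/mol; none of these numbers says how accurate either level is.

Here the gap moves by 0.2 kcal/mol, which is within the allowance of 1.4 kcal/mol; the pair's order holds: the fluoro member has the lower barrier at B3LYP/def2-SVP and at B3LYP-D3(BJ)/def2-SVP.

How often such an estimate holds was counted on some computed cases of the class; for further cases it may hold less often.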